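Look at the two molecules on the board and start with what sits on the reacting atoms. Here is the nitrogen partner, `CC(=O)[N-:8]/[N+:3](C)=[N:7]/C(F)(F)F`. The acetyl group sits on N8, which carries the formal negative charge. A methyl group sits on the middle atom N3, which carries the formal positive charge, and the trifluoromethyl group sits on N7. Facing it you have the alkyne, `C[C:4]#[CH:9]`, with a methyl group on C4 and a plain hydrogen on C9.

What can these two do? Each outer nitrogen must bond to one alkyne carbon, and a ring of five atoms closes, made of the three nitrogens and the two alkyne carbons. There are two ways to pair the ends. Path 1 is `CC(=O)[N-:8]/[N+:3](C)=[N:7]/C(F)(F)F.C[C:4]#[CH:9]>>CC(=O)[N:8]1[N:3](C)[N:7](C(F)(F)F)[CH:9]=[C:4]1C`. There N7-C9 forms and N8-C4 forms. Path 2 is `CC(=O)[N-:8]/[N+:3](C)=[N:7]/C(F)(F)F.C[C:4]#[CH:9]>>CC(=O)[N:8]1[N:3](C)[N:7](C(F)(F)F)[C:4](C)=[CH:9]1`. There N7-C4 forms and N8-C9 forms. In both paths N7-N3 drops to a single bond and C4-C9 drops from a triple to a double bond. The methyl-bearing carbon C4 ends up beside N8 in `CC(=O)[N:8]1[C:4](C)=[CH:9][N:7](C(F)(F)F)[N:3]1C` and beside N7 in `CC(=O)N1C=C(C)N(C(F)(F)F)N1C`.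

Which pairing should you bet on from the structures alone? The forecaster reasoned that the methyl group on C4 would push both frontier orbitals toward C9, which would leave C9 the reactive end. The forecaster argued that the acetyl group would draw the charge of N8 into the carbonyl and that N7 would keep a large share of the occupied orbital. It reasoned that the dominant interaction should pair N7 with C9. The forecaster thought that path 2 would bring two substituted atoms together in N7 and C4, with their groups in each other's way. The forecaster expected that path 1 would have the lower barrier.

The level is ωB97M-V/def2-TZVP//B3LYP-D3(BJ)/def2-SVP in the gas phase and the energies are given in electronic energy, unless something else is named; a barrier is counted from the separated molecules. The blind forecast that path 1 would have the lower barrier does not hold: the barrier in electronic energy above the separated molecules at ωB97M-V/def2-TZVP//B3LYP-D3(BJ)/def2-SVP in the gas phase on path 1, 13.9 kcal/mol, and that on path 2, 14.0 kcal/mol, are about the same.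

What do the two saddle points look like, then? Each one has the five reacting atoms in a ring. Take path 1 and measure the two new contacts. N7-C9 at the transition state of path 1, 2.12 Å, is shorter than N8-C4, 2.24 Å. Now do the same for path 2, with the partners of the alkyne carbons swapped. N8-C9 at the transition state of path 2, 2.10 Å, is shorter than N7-C4, 2.29 Å.

How far have the bonds come at these points? For that question, by bond order is meant the Wiberg bond order in the IAO basis, at B3LYP-D3(BJ)/def2-SVP. The transition state is early in both paths. Set side by side, the two paths are about the same in the mean share of their change in bond order that the two forming bonds have made and the synchronicity, all at the transition state.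

Now return to the two barriers and put them next to each other. The barrier in electronic energy above the separated molecules at ωB97M-V/def2-TZVP//B3LYP-D3(BJ)/def2-SVP in the gas phase of path 2 and that of path 1 lie 0.1 kcal/mol apart, which counts as about the same. Path 1 and path 2 lie too close to name a winner.

Where do the paths differ, then? Go on past the saddle points to the two finished rings. The reaction energy in electronic energy between the separate, relaxed molecules of the two sides at ωB97M-V/def2-TZVP//B3LYP-D3(BJ)/def2-SVP in the gas phase on path 1, -66.3 kcal/mol, is lower than that on path 2, -62.2 kcal/mol.

One last question for you: which barriers does the level of the geometries give? The barrier in electronic energy above the separated molecules at B3LYP-D3(BJ)/def2-SVP in the gas phase on path 1, 7.3 kcal/mol, and that on path 2, 7.3 kcal/mol, are about the same.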